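The bonds made and broken in `O=[C:2]([CH:8]=[N+:1]=[N-:7])[CH2:6]Cc1ccc(C(F)(F)F)cc1>>[N:7]#[N:1].O=[C:2]=[CH:8][CH2:6]Cc1ccc(C(F)(F)F)cc1` are these: C6-C8 forms, C6-C2 breaks, and C8-N1 breaks. The step drawn here, read from left to right, is a Wolff rearrangement.

What is the reactant? `[N-:7]=[N+:1]=[CH:8][C:2](=O)[CH2:6]Cc1ccc(C(F)(F)F)cc1` is an alpha-diazo ketone. C2 is its carbonyl carbon, joined by a double bond to the unlabelled oxygen and by single bonds to C8 and C6. C8 carries one hydrogen and the diazo group. In that group, N1 is bonded to C8 and bears the formal positive charge, and the terminal N7 bears the formal negative charge.

What sits on C6? C6 is a methylene carbon. Its next neighbour along the chain is a second methylene carbon, unlabelled, and that carbon is attached to a benzene ring. The ring has a trifluoromethyl group para to the chain.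

What becomes of the two nitrogen atoms? They leave as `[N:7]#[N:1]`, dinitrogen. N1-N7 is drawn as a double bond in the reactant and as a triple bond in this product.

What is left of the carbon framework? It is `O=[C:2]=[CH:8][CH2:6]Cc1ccc(C(F)(F)F)cc1`, a ketene, and C2-C8 rises to a double bond. C2 is now bonded only to the oxygen and to C8, by two double bonds. C8 bears one hydrogen and C6, and the two-carbon chain to the ring starts from C8. Neither product carries a formal charge.

Every barrier here is an electronic energy at B3LYP-D3(BJ)/def2-SVP; every structure stays as optimised in the gas phase; a solvent model changes the energy alone; barriers are heights above the reactant at its lowest located minimum. The barrier of this step is 43.0 kcal/mol in a conductor-like polarizable continuum model of acetonitrile, 43.8 kcal/mol in the SMD (solvation model based on density) continuum model of acetonitrile; that makes a shift of +0.8 kcal/mol. Taking the 110 counted steps of the class together, the median shift of the barrier is +0.6 kcal/mol; eight of ten lie between +0.3 kcal/mol and +0.8 kcal/mol; this step is one of the counted; it lies at the upper edge of that span. With a further step of the class in view, the barrier in the conductor-like model of acetonitrile plus 0.6 kcal/mol serves as the estimate of the one in the SMD model of acetonitrile; the margin on that is 0.3 kcal/mol, the farthest that the span runs from its median; the margin takes up the spread of the shift: how near a continuum model comes to a real solvent is another matter. Carried out on this step, the rule gives 43.0 kcal/mol plus 0.6 kcal/mol, that is 43.6 kcal/mol; computed in the SMD model of acetonitrile, the barrier is 43.8 kcal/mol; the two lie 0.2 kcal/mol apart, inside the margin; had nothing been added, 0.8 kcal/mol would lie between the two. On the same geometries the more reliable ωB97M-V/def2-TZVP puts this step's gas-phase barrier 10.5 kcal/mol lower than B3LYP-D3(BJ)/def2-SVP does.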